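Which bonds have to be made and which have to be broken in `[CH3:1][OH:6].COC(=O)C[N:8]=[C:5](C)C>>[CH2:1]=[O:6].COC(=O)C[NH:8][CH:5](C)C`?

The step drawn here, read from left to right, is an uncatalysed transfer of two hydrogens from an alcohol to an imine.

Two bonds have to be made, H1-C5 and H6-N8, and two have to be broken, H1-C1 and O6-H6. Two other bonds change their order: C1-O6 rises to a double bond and C5-N8 drops to a single bond.

Now look at the molecules that carry these bonds. The alcohol is methanol: one carbon, C1, bonded to the oxygen O6 and to three hydrogens, one of which is named H1. O6 bears the hydroxyl hydrogen H6. The two hydrogens that leave therefore come from neighbouring atoms, one from the carbon and one from the oxygen. The two hydrogens on C1 that carry no label stay on it.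

The imine has its double bond between C5 and N8. C5 bears two methyl groups and has no hydrogen as drawn. N8 has no hydrogen either: besides C5, it bears a methylene group, and that methylene group carries a methyl ester group. The ester group and the two methyl groups on C5 have no bond among those that change. Both molecules are neutral as drawn, and no atom in them has a formal charge.

Each named hydrogen crosses from one molecule to the other: H1 passes from carbon to carbon, and H6 from oxygen to nitrogen. The products are formaldehyde, whose C1 bears two hydrogens and a double bond to O6, and a secondary amine, whose C5 now bears the former H1 beside its two methyl groups and whose N8 now bears the former H6.

Counted from the separated molecules; in this class two molecules meet at the saddle point; all at B3LYP-D3(BJ)/def2-SVP in the gas phase, the geometries and harmonic frequencies too.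

The energy that vibrations keep at absolute zero, the zero-point energy, differs between starting point and saddle point: that difference is added.

16.3 kcal/mol in electronic energy, 16.2 kcal/mol with zero-point energy: a correction of -0.1 kcal/mol.

In the 76 reactions counted for this class the median correction is -1.3 kcal/mol, four in five from -2.0 kcal/mol to -0.7 kcal/mol.

Among these reactions a correction of -1.3 kcal/mol brought the electronic barrier to the one with zero-point energy, within a margin of 0.7 kcal/mol, in at least four cases in five.

16.3 kcal/mol less 1.3 kcal/mol leaves 15.0 kcal/mol; computed: 16.2 kcal/mol; the gap, 1.2 kcal/mol, lies outside the margin. With the geometries unchanged, a better level, ωB97M-V/def2-TZVP, gives this step an electronic barrier of 28.8 kcal/mol.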